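How far along its path does the saddle point of this step lie, and where does that put it among the steps of its class?

Begin with the bonds that have to be made and broken in `COC(=O)[C@@H:7]([CH3:2])[S@:1](C)=[O:4]>>COC(=O)[CH:7]=[CH2:2].C[S:1][OH:4]`: H2-O4 forms, H2-C2 breaks, C7-S1 breaks, and C2-C7 rises to a double bond. As drawn, from left to right, this step is a sulfoxide syn elimination.

Let us go through it patiently, one molecule at a time. The reactant, `COC(=O)[C@@H:7]([CH3:2])[S@:1](C)=[O:4]`, is a neutral molecule, and no atom in it bears a formal charge as drawn. C7 has four neighbours: the carbonyl carbon of a methyl ester group, the methyl carbon C2, the sulfur S1 and one hydrogen. C2 bears three hydrogens, and H2 is one of them. S1 bears C7, a methyl group and the oxygen O4, which is drawn with a double bond to sulfur. C7 and S1 are both drawn as stereocentres.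

Now the products. The first, `COC(=O)[CH:7]=[CH2:2]`, is methyl acrylate: C7 still bears the ester group and its one hydrogen, and C2 is now the methylene end of the double bond. The second, `C[S:1][OH:4]`, is methanesulfenic acid: S1 keeps its methyl group and O4, and that oxygen now carries H2 and is drawn with a single bond to sulfur. Neither C7 nor S1 is a stereocentre in these products.

One molecule goes in, then, and two come out. Count the changes atom by atom. C2 gives up H2, and C7 gives up S1. O4 takes up H2, so that hydrogen passes from C2 to O4 in the same step. The ester group stands directly on C7, one of the two carbons of the double bond, and no bond inside it changes. The methyl group on S1 also stays as drawn. In the transition state of this step, the ester carbonyl group is s-cis to the forming C2-C7 double bond.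

The path runs from the reactant over that saddle point to the two products, and the bonds H2-O4, H2-C2 and C7-S1 can each be traced along it.

A bond's progress is the share made of its change in Wiberg bond order from end to end of the path; the energies, electronic, in the gas phase, at B3LYP-D3(BJ)/def2-SVP, count from the minimum at the reactant end of the path. The barrier comes to 18.5 kcal/mol, the reaction energy to +2.3 kcal/mol. At the saddle point H2-O4 measures 1.30 Å (bond order 0.39), H2-C2 measures 1.31 Å (bond order 0.49) and C7-S1 measures 2.52 Å (bond order 0.33). 52%: so far, on the mean, the three forming and breaking bonds have come at the saddle point; over 34 steps of the class, computed alike, the median is 50%, and the middle eight tenths run from 49% to 52%: this step lies at the upper edge of that span, within a point of its end. Cut in two at their median reaction energy, +1.1 kcal/mol, these steps stand so: the half with the lower reaction energies has its saddle points at a median of 50%, the other half at 51%: within a point of each other: in this class the two halves do not part; this step is of the half with the higher reaction energies. Beside two other classes computed alike, from the most downhill on, each with its median reaction energy and the median of how far the bonds have come at its saddle points: a 1,3-dipolar cycloaddition of a nitrile oxide to an alkene, 1,474 steps: -34.6 kcal/mol, 26%; a [2+2] cycloaddition of two ketenes to a cyclobutane-1,3-dione, 68 steps: -27.8 kcal/mol, 39%; this step's class, 34 steps: +1.1 kcal/mol, 50%. Within 2 points of the median of this step's class: there lie eight of ten or more of its steps, and so much a next step of the class has to allow for. The def2-SVP basis is too small for the bonds of oxidised sulfur. With the geometries unchanged, a better level, ωB97M-V/def2-TZVP, gives this step a barrier of 32.7 kcal/mol. For steps of this kind ωB97M-V/def2-TZVP puts the reaction energy about 9 kcal/mol higher than B3LYP-D3(BJ)/def2-SVP does, which would make it about +11 kcal/mol for this step. At ωB97M-V/def2-TZVP the median reaction energy for this step's class would be about +10 kcal/mol in place of +1.1 kcal/mol. At ωB97M-V/def2-TZVP the median reaction energy for the 1,3-dipolar cycloaddition of a nitrile oxide to an alkene would be about -45 kcal/mol in place of -34.6 kcal/mol.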